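`Clc1ccccc1[C:7]([CH:6]=[C:4]=[O:9])=[O:5].[CH:8]#[CH:3]`

Which bonds have to be made and broken around O5, C8, C4 and C3 in `Clc1ccccc1[C:7]([CH:6]=[C:4]=[O:9])=[O:5].[CH:8]#[CH:3]>>Clc1ccccc1-[c:7]1[cH:6][c:4](=[O:9])[cH:3][cH:8][o:5]1`?

As drawn, from left to right, this step is a [4+2] cycloaddition of an alpha-oxoketene with an alkyne to a 4H-pyran-4-one.

Two bonds form, O5-C8 and C4-C3, and no bond breaks outright; what gives way is multiple bonding. On the left stands `[O:9]=[C:4]=[CH:6][C:7](=[O:5])c1ccccc1Cl`. Its chain runs from the ketene carbon C4, which carries O9, through C6, which carries one hydrogen, to the ketone carbon C7, which carries O5 and a phenyl ring with chlorine on the position ortho to C7. Its partner `[CH:8]#[CH:3]` is ethyne, with C3 and C8 joined by a triple bond and one hydrogen on each. On the right stands `[O:9]=[c:4]1[cH:3][cH:8][o:5][c:7](-c2ccccc2Cl)[cH:6]1`. O5 now has two carbon neighbours, C7 and C8, as a ring oxygen, and C4 has C6 and C3 on either side of its carbonyl group with O9. The new ring has six members, one of them oxygen. O5-C7 drops to a single bond, and C6-C4 drops to a single bond. C7-C6 rises to a double bond. C8-C3, a triple bond on the left, is a double bond on the right.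

The geometries come from B3LYP-D3(BJ)/def2-SVP and stay the same at both levels; reaction energies are differences between the separate, relaxed molecules of the two sides; the energies are electronic, in the gas phase. From B3LYP-D3(BJ)/def2-SVP to ωB97M-V/def2-TZVP this step's reaction energy goes from -64.1 kcal/mol to -57.2 kcal/mol: the reaction energy shifts by +6.9 kcal/mol. Among the 277 steps counted for this class, the shift has its median at +6.0 kcal/mol; +4.5 kcal/mol to +7.2 kcal/mol holds eight of ten; this step is among those counted and lies inside that span. With a further step of this class in hand, the estimate of the reaction energy at ωB97M-V/def2-TZVP is the value at B3LYP-D3(BJ)/def2-SVP plus 6.0 kcal/mol, give or take 1.5 kcal/mol, that span's farthest reach from its median; the margin is on the shift between the two levels alone, not on how accurate either level is. For this step the rule yields -64.1 kcal/mol plus 6.0 kcal/mol, that is -58.1 kcal/mol; at ωB97M-V/def2-TZVP the calculation gives -57.2 kcal/mol, a gap of 0.9 kcal/mol, inside the margin.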